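The bonds I have to make in `C[N:6]=[N+:3]=[N-:2].c1cc([C:9]#[CH:5])ccn1>>C[n:6]1[n:3][n:2][cH:5][c:9]1-c1ccncc1` are N6-C9 and N2-C5. Nothing is drawn as breaking outright. C9-C5 is a triple bond on the left and a ring bond on the right. N3-N2 belongs to the open nitrogen chain on the left and to the ring on the right. I walk around the product: N6, N3, N2, C5 and C9 make up a five-membered ring. The methyl group stays on N6. The six-membered ring with its own nitrogen stays on C9. C5 keeps its hydrogen.

The step drawn here, read from left to right, is a 1,3-dipolar cycloaddition of an azide to an alkyne.

I have two new bonds and one saddle point to cross. How high is that saddle point? How far does its height differ from one level to another? I fix the structures now. The saddle point and the minima on both sides were optimised at B3LYP-D3(BJ)/def2-SVP. Every other level is a single point on those structures.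

Now I need an energy. Unless the sentence names something else, read every energy as electronic energy at B3LYP-D3(BJ)/def2-SVP in the gas phase and every barrier as measured from the separated molecules. The saddle point comes out with a barrier of 12.8 kcal/mol in electronic energy above the separated molecules at B3LYP-D3(BJ)/def2-SVP in the gas phase. The whole step carries a -74.2 kcal/mol reaction energy in electronic energy between the separate, relaxed molecules of the two sides at B3LYP-D3(BJ)/def2-SVP in the gas phase.

Next I take away the dispersion term and go to B3LYP/def2-SVP. The same structures now give a barrier of 19.2 kcal/mol in electronic energy above the separated molecules at B3LYP/def2-SVP//B3LYP-D3(BJ)/def2-SVP in the gas phase. For the whole step I get a -67.7 kcal/mol reaction energy in electronic energy between the separate, relaxed molecules of the two sides at B3LYP/def2-SVP//B3LYP-D3(BJ)/def2-SVP in the gas phase. What is the dispersion term worth at this saddle point? At B3LYP-D3(BJ)/def2-SVP, in electronic energy, the D3(BJ) dispersion term lowers the barrier, counted from the separated molecules, by 6.4 kcal/mol.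

I change the basis set and take B3LYP/6-31G(d). The calculation now has a barrier of 18.1 kcal/mol in electronic energy above the separated molecules at B3LYP/6-31G(d)//B3LYP-D3(BJ)/def2-SVP in the gas phase. The whole step comes with a -69.0 kcal/mol reaction energy in electronic energy between the separate, relaxed molecules of the two sides at B3LYP/6-31G(d)//B3LYP-D3(BJ)/def2-SVP in the gas phase. How does that stand against my starting level? Going from B3LYP-D3(BJ)/def2-SVP to B3LYP/6-31G(d)//B3LYP-D3(BJ)/def2-SVP, in electronic energy in the gas phase, raises the barrier, counted from the separated molecules, by 5.3 kcal/mol.

One functional remains, PBE0-D3(BJ)/def2-SVP. The saddle point now carries a barrier of 12.4 kcal/mol in electronic energy above the separated molecules at PBE0-D3(BJ)/def2-SVP//B3LYP-D3(BJ)/def2-SVP in the gas phase. For the two sides I note a -83.6 kcal/mol reaction energy in electronic energy between the separate, relaxed molecules of the two sides at PBE0-D3(BJ)/def2-SVP//B3LYP-D3(BJ)/def2-SVP in the gas phase. And against my starting level? Going from B3LYP-D3(BJ)/def2-SVP to PBE0-D3(BJ)/def2-SVP//B3LYP-D3(BJ)/def2-SVP, in electronic energy in the gas phase, moves the barrier, counted from the separated molecules, by 0.4 kcal/mol: the two values count as about the same.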